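`CC[N:6]1[O:2][CH:3]1N`

Let us start with the bonds. C3-O2 breaks, and that is the one bond that goes as drawn. Here is the whole step with its labels: `CC[N:6]1[O:2][CH:3]1N>>CC[N:6]([O-:2])[CH:3]=[NH2+]`.

We read the reactant `CC[N:6]1[O:2][CH:3]1N` as a three-membered ring made of N6, O2 and C3. N6 carries an ethyl group, and C3 carries an amino group and one hydrogen. In the product `CC[N:6]([O-:2])[CH:3]=[NH2+]` the ring is open. O2 stays on N6 and now bears a formal negative charge. The amino nitrogen is drawn with a double bond to C3 and a formal positive charge. No atom leaves and none arrives, so reactant and product are isomers, and the drawn change is a ring opening with charges appearing at the two ends.

Now we need an energy scale, so let us fix the convention once: what follows is electronic energy at B3LYP-D3(BJ)/def2-SVP in the gas phase wherever nothing else is named, with each barrier counted from the minimum at the reactant end of the path. The saddle point and the minima on both sides of it were optimised at that level, and every other level we name is a single point on those geometries.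

How high is the climb out of the ring? For the opening we have a 31.8 kcal/mol barrier in electronic energy above the minimum at the reactant end of the path at B3LYP-D3(BJ)/def2-SVP in the gas phase. And where does the open form lie? At the product end we find a reaction energy in electronic energy between the minima at the two ends of the path at B3LYP-D3(BJ)/def2-SVP in the gas phase that comes to -21.2 kcal/mol.

A barrier is always a barrier at some level, and we want to know what this one reads elsewhere. What is left when the dispersion term is taken away? The single points yield a 32.1 kcal/mol barrier in electronic energy above the minimum at the reactant end of the path at B3LYP/def2-SVP//B3LYP-D3(BJ)/def2-SVP in the gas phase. For the comparison, at B3LYP-D3(BJ)/def2-SVP, in electronic energy, the D3(BJ) dispersion term moves the barrier, counted from the minimum at the reactant end of the path, by 0.3 kcal/mol, which counts as about the same. The open form then comes with a reaction energy in electronic energy between the minima at the two ends of the path at B3LYP/def2-SVP//B3LYP-D3(BJ)/def2-SVP in the gas phase that comes to -21.5 kcal/mol.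

Next we change both the functional and the basis set. What does that level say of the same saddle point? We write on the board a 39.3 kcal/mol barrier in electronic energy above the minimum at the reactant end of the path at M06-2X/def2-TZVP//B3LYP-D3(BJ)/def2-SVP in the gas phase. For the two ends of the path this level has a reaction energy in electronic energy between the minima at the two ends of the path at M06-2X/def2-TZVP//B3LYP-D3(BJ)/def2-SVP in the gas phase that comes to -16.4 kcal/mol. As for the shift in the barrier, set against B3LYP-D3(BJ)/def2-SVP, M06-2X/def2-TZVP//B3LYP-D3(BJ)/def2-SVP raises the barrier, counted from the minimum at the reactant end of the path, by 7.5 kcal/mol, both in electronic energy in the gas phase.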